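`C1CC[CH:1]=[N+:9]([O-:4])C1.FC(F)(F)[N:6]=[CH2:8]`

Two bonds to make in this step, C1-C8 and O4-N6: `C1CC[CH:1]=[N+:9]([O-:4])C1.FC(F)(F)[N:6]=[CH2:8]>>FC(F)(F)[N:6]1[O:4][N:9]2CCCC[C@@H:1]2[CH2:8]1`. Nothing is drawn as breaking. C1-N9 drops to a single bond, and C8-N6 drops to a single bond. Reading the left side: one molecule is a six-membered ring that holds N9 and C1, with O4 on N9, the negative formal charge on O4 and the positive one on N9. The other molecule has a methylene end, C8, double-bonded to N6, and the trifluoromethyl group stands on N6. C1 joins C8 and O4 joins N6, so N9, O4, N6, C8 and C1 close a five-membered ring that shares N9 and C1 with the six-membered one.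

As drawn, from left to right, this step is a 1,3-dipolar cycloaddition of a nitrone to an imine. This way round is one of two ways in which these two partners could add; calculation alone does not settle which way such partners take in an experiment.

The saddle point of this step has the exo shape. It and the minima on both sides were optimised at B3LYP-D3(BJ)/def2-SVP in gas phase, and every other level here is a single point on those geometries. How high is the barrier at the geometry's own level? What do the other levels give for this one saddle point, and how far does each number lie from the first?

Note for later: what follows is electronic energy at B3LYP-D3(BJ)/def2-SVP in the gas phase, with each barrier counted from the separated molecules, wherever nothing else is named. The saddle point sits at a barrier of 4.7 kcal/mol in electronic energy above the separated molecules at B3LYP-D3(BJ)/def2-SVP in the gas phase. For the two ends of the step, the calculation has a reaction energy that comes to -0.8 kcal/mol in electronic energy between the separate, relaxed molecules of the two sides at B3LYP-D3(BJ)/def2-SVP in the gas phase.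

Now the single points at ωB97X-D/6-311+G(d,p). The saddle point comes out with a barrier of 9.4 kcal/mol in electronic energy above the separated molecules at ωB97X-D/6-311+G(d,p)//B3LYP-D3(BJ)/def2-SVP in the gas phase. The two ends of the step give a reaction energy that comes to -0.5 kcal/mol in electronic energy between the separate, relaxed molecules of the two sides at ωB97X-D/6-311+G(d,p)//B3LYP-D3(BJ)/def2-SVP in the gas phase. From B3LYP-D3(BJ)/def2-SVP to ωB97X-D/6-311+G(d,p)//B3LYP-D3(BJ)/def2-SVP the barrier, counted from the separated molecules, rises by 4.7 kcal/mol; both barriers are in electronic energy in the gas phase.

Then ωB97X-D/def2-TZVP, the same functional with another basis set. Here the saddle point comes out with a barrier of 11.9 kcal/mol in electronic energy above the separated molecules at ωB97X-D/def2-TZVP//B3LYP-D3(BJ)/def2-SVP in the gas phase. The two ends of the step give a reaction energy that comes to 0.6 kcal/mol in electronic energy between the separate, relaxed molecules of the two sides at ωB97X-D/def2-TZVP//B3LYP-D3(BJ)/def2-SVP in the gas phase. From B3LYP-D3(BJ)/def2-SVP to ωB97X-D/def2-TZVP//B3LYP-D3(BJ)/def2-SVP the barrier, counted from the separated molecules, rises by 7.2 kcal/mol; both barriers are in electronic energy in the gas phase.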